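`[Pd+:4](<-[OH:6][B-:3](O)(O)[c:2]1ccc(cc1)F)(<-[P:5](C1CCCCC1)(C1CCCCC1)C1CCCCC1)[c:1]1cn(c(=O)[nH]c1=S)[C@@H]1O[C@H](COC(C)=O)CC1>>[Pd:4]([c:1]1c(=S)[nH]c(=O)n(c1)[C@H]1CC[C@H](O1)COC(=O)C)([c:2]1ccc(F)cc1)(<-[OH:6][B:3](O)O)<-[P:5](C1CCCCC1)(C1CCCCC1)C1CCCCC1`

Read from the acetyl end, an acetate ester leads through a methylene group to a tetrahydrofuran ring, whose other carbon beside the ring oxygen carries a nitrogen of a thiouracil, and C1 of that thiouracil is bonded to Pd4. Pd4 carries tricyclohexylphosphine through P5. The hydroxyl oxygen O6 is also bonded to Pd4 and to the borate centre B3, which carries two further hydroxyl groups and, through C2, a para-fluorophenyl ring. The drawing leaves it out, but C2 bridges B3 and Pd4 from the start. The step is a transmetalation from boron to palladium. C2 leaves B3 for Pd4. The source of both energies and geometries is the neural network potential OrbMol v2.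

The forecaster read the drawing as a slide of the fluoroaryl group between the two centres. Little reorganisation seemed necessary to the forecaster, as no ligand had to leave and O6 stayed attached throughout. As C2-B3 stretched, boron was expected to flatten towards a trigonal boric acid while the aryl ring turned across the coordination plane. The para fluorine seemed to temper the nucleophilicity of C2, and P5 seemed to weaken the forming bond from its opposite position, which led the forecaster to a modest barrier rather than a negligible one. A true carbon-palladium bond and the loss of charge separation between metal and borate promised a strongly downhill step, tempered by the poorer donor O6 and the two carbon ligands sitting cis. The saddle point was pictured as a bridged aryl, with the forming bond a little beyond its final length and the breaking bond stretched from its starting length.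

Values are gas-phase electronic energy, counted from the starting minimum. The calculation yields a climb of 11.1 kcal/mol to the saddle point and 13.2 kcal/mol for the reverse step. The path was traced from one initial conformer. On the barrier the forecaster said 10.0 kcal/mol, which is 1.1 kcal/mol too low. The second minimum sits 2.1 kcal/mol below the first. The guess of -18.0 kcal/mol for the end minus the start came out 15.9 kcal/mol too low. The potential was fitted to ωB97M-V/def2-TZVPD.

At the saddle point C2 stands opposite P5, and O6 opposite C1. Pd4-C2 goes from 2.34 Å in the first minimum to 2.15 Å in the transition state and to 2.03 Å in the second minimum. The guess for the forming bond at the saddle point, 2.20 Å, lay 0.05 Å too long. C2-B3 is 1.65 Å in the first minimum and 1.96 Å at the transition state. The guess for the breaking bond at the saddle point, 1.90 Å, lay 0.06 Å too short. On the boron side, in the first minimum B3-O6 is 1.55 Å, at the saddle point 1.48 Å, in the second minimum 1.40 Å. Pd4-P5 runs from 2.27 Å in the first minimum to 2.32 Å at the transition state and to 2.39 Å in the second minimum. Within the ring of Pd4, O6, B3 and C2, the angle C2-Pd4-O6 reads 78° at the saddle point, against 69° in the first minimum and 86° in the second minimum. The angle C1-Pd4-O6 passes from 173° through 170° in the transition state to 170°. Only this one step of the cycle was calculated.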